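`C[C:6](=[CH2:7])[C:4](C1CCC1)=[N+:5]=[N-:2]`

Which bonds change in the step below, and what barrier does it have in each of two calculations? C4 carries a cyclobutyl group, the diazo unit with N5 bound to C4 and N2 at its end, and C6, which in turn carries a methyl group and a double bond to the methylene end C7: `C[C:6](=[CH2:7])[C:4](C1CCC1)=[N+:5]=[N-:2]>>C[C:6]1=[C:4](C2CCC2)[N:5]=[N:2][CH2:7]1`. As drawn, from left to right, this step is a 1,5-electrocyclisation of a vinyldiazo compound to a 3H-pyrazole. The reactant `[CH2:7]=[C:6](C)[C:4](=[N+:5]=[N-:2])C1CCC1` is an open chain of five atoms, C7, C6, C4, N5 and N2, with a formal positive charge on N5 and a formal negative charge on N2. C7-N2 forms and joins the two ends of this chain. C7-C6 drops to a single bond, C6-C4 rises to a double bond, and C4-N5 drops to a single bond. The product `C[C:6]1=[C:4](C2CCC2)[N:5]=[N:2][CH2:7]1` has a new five-membered ring and carries no formal charges; C7 now bears N2 beside its two hydrogens.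

The geometries come from B3LYP-D3(BJ)/def2-SVP; the barriers, electronic energies in the gas phase, count from the reactant at its lowest located minimum. The barrier of this step: 25.1 kcal/mol at B3LYP-D3(BJ)/def2-SVP; 25.3 kcal/mol at B3LYP-D3(BJ)/def2-TZVP; the move, +0.2 kcal/mol. In its class the 99 steps computed alike have a median move of +0.1 kcal/mol; eight of ten are found in the span from -0.5 kcal/mol to +0.4 kcal/mol: this step lies inside that span. The class's median move, +0.1 kcal/mol, is slight, and the allowance is what counts; what carries over to a next step computed alike is the barrier at B3LYP-D3(BJ)/def2-SVP plus the class's median, with an allowance of 0.6 kcal/mol, as an estimate of the barrier at B3LYP-D3(BJ)/def2-TZVP: the sum lay that near in eight of ten or more of the steps counted. Left as they are, this step's two barriers are 0.2 kcal/mol apart; the sum with the median, 25.2 kcal/mol, is 0.1 kcal/mol off, within the allowance. The 99 steps counted include this step.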